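`CC/[N:3]=[CH:4]/[CH:7]=[CH:2]\[O:6][Si:9](C)(C)C`

The bonds to make and break are N3-Si9 and O6-Si9, in this reaction: `CC/[N:3]=[CH:4]/[CH:7]=[CH:2]\[O:6][Si:9](C)(C)C>>CC[N:3](/[CH:4]=[CH:7]\[CH:2]=[O:6])[Si:9](C)(C)C`. The step drawn here, read from left to right, is a 1,5-shift of a silyl group from oxygen to nitrogen. The reactant is an open chain running N3, C4, C7, C2, O6, with an imine at one end and a silyl enol ether at the other. N3 is bonded to the carbon of an ethyl group and, by a double bond, to C4. C4, C7 and C2 each bear one hydrogen. C7 and C2 are joined by a double bond, drawn with C4 and O6 on the same side. O6 is bonded to C2 and to Si9, and Si9 carries three methyl groups. The product is an aldehyde at the oxygen end and a silylated enamine at the nitrogen end. N3-Si9 is the new bond, and N3 now has three single bonds, to the ethyl group, to C4 and to Si9. O6-Si9 is lost, which leaves O6 bonded to C2 alone. N3-C4 drops to a single bond, C4-C7 rises to a double bond, C7-C2 drops to a single bond, and C2-O6 rises to a double bond. The C4-C7 double bond is drawn with N3 and C2 on the same side. Reaction energies are differences between the reactant and the product, each at its lowest located minimum; the energies are electronic, in the gas phase; one set of geometries, optimised at B3LYP-D3(BJ)/def2-SVP, serves both levels. From B3LYP-D3(BJ)/def2-SVP to B3LYP-D3(BJ)/def2-TZVP this step's reaction energy goes from 0.3 kcal/mol to 4.4 kcal/mol: the reaction energy shifts by +4.1 kcal/mol. In this class, with 38 steps counted, the shift has its median at +1.5 kcal/mol; +1.1 kcal/mol to +2.2 kcal/mol holds eight of ten; among those counted, this step lies over that span. For a further step of this class, add 1.5 kcal/mol to the value at B3LYP-D3(BJ)/def2-SVP, and the result estimates that step's reaction energy at B3LYP-D3(BJ)/def2-TZVP, allowing 0.7 kcal/mol, as far as that span reaches from the median; it is the shift's spread that the margin measures: how near either level comes to the true value is another matter. On this step: 0.3 kcal/mol plus 1.5 kcal/mol gives 1.8 kcal/mol; the value computed at B3LYP-D3(BJ)/def2-TZVP is 4.4 kcal/mol, a gap of 2.6 kcal/mol, outside the margin; without the median shift the two values lie 4.1 kcal/mol apart.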